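The reaction `COC(OC)[C:5]1=[C:4](c2ccccc2)[O:1][C:3](=[O:10])[C:7]1=[O:8]>>COC(OC)[C:5]([C:4](c1ccccc1)=[O:1])=[C:7]=[O:8].[C-:3]#[O+:10]` carries a dimethoxymethyl group on C5 and a phenyl group on C4, and these two ring carbons are joined by a double bond. The step drawn here, read from left to right, is a loss of carbon monoxide from a furan-2,3-dione to an alpha-oxoketene. The reactant `COC(OC)[C:5]1=[C:4](c2ccccc2)[O:1][C:3](=[O:10])[C:7]1=[O:8]` has a five-membered ring made up of C5, C4, O1, C3 and C7, in which O1 is the sole ring oxygen. C3 stands between O1 and C7 and bears the carbonyl oxygen O10. C7 stands between C3 and C5 and bears the carbonyl oxygen O8, so the two carbonyl carbons are directly bonded to each other. C3 has no substituent beyond these three neighbours. The carbon attached to C5 bears two methoxy groups and one hydrogen, and neither C4 nor C5 carries a hydrogen. Two bonds break, O1-C3 and C3-C7, and both belong to C3, which departs with O10 as carbon monoxide `[C-:3]#[O+:10]`. In this molecule C3-O10 rises to a triple bond. In the remaining fragment, O1-C4 rises to a double bond and C5-C4 drops to a single bond, while C7-C5 rises to a double bond. The product `COC(OC)[C:5](=[C:7]=[O:8])[C:4](=[O:1])c1ccccc1` is open-chain, with the five-membered ring gone. C4 is now a ketone carbon bearing the phenyl group, and C5 bears the dimethoxymethyl group and the benzoyl carbon C4. C7 is the ketene carbon, bonded only to C5 and O8. Counted from the reactant at its lowest located minimum: electronic energies, gas phase, geometries from B3LYP-D3(BJ)/def2-SVP throughout. The barrier of this step: 33.3 kcal/mol at B3LYP-D3(BJ)/def2-SVP; 29.6 kcal/mol at B3LYP-D3(BJ)/def2-TZVP; the move, -3.7 kcal/mol. The 219 steps of its class computed alike show -3.4 kcal/mol in the median for that change, eight of ten between -4.3 kcal/mol and -2.9 kcal/mol: this step lies inside that span. A next step of this class computed alike: its barrier at B3LYP-D3(BJ)/def2-SVP plus the class's median, give or take 0.9 kcal/mol, is what to expect at B3LYP-D3(BJ)/def2-TZVP: it held in eight of ten or more of these steps. On this step itself 33.3 kcal/mol with the median added gives 29.9 kcal/mol, 0.3 kcal/mol from the 29.6 kcal/mol at B3LYP-D3(BJ)/def2-TZVP: within that allowance.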